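The step as drawn is `N1c2[c:1](cnn2[C@@H](c2c(nccc2)C)C[C@H]1c1c2ccc(nc2ccc1)N)[F:4].[O-:7][c:5]1ccccc1>>c1nc(C)c([C@H]2C[C@@H](c3c4c(ccc3)nc(cc4)N)Nc3[c:1](cnn23)[O:7][c:5]2ccccc2)cc1.[F-:4]`.

The five-membered ring of the substrate holds two adjacent nitrogens. C1 belongs to that ring and bears F4. One ring neighbour of C1 carries a hydrogen, and the other is bonded to a secondary amine nitrogen. In the phenoxide, O7 bears the formal negative charge and sits on C5 of a benzene ring. Between the two sides of the reaction, C1-O7 forms and C1-F4 breaks. The other product is the fluoride anion.

In kind, the step is an attack by an anion at a halogen-bearing aromatic carbon.

How high is the barrier of this step? In which kind of energy is it given, and from where is it counted?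

Throughout, gas-phase electronic energy is meant, measured from the separated molecules, if nothing else is said. A neural network potential named OrbMol v2 gave structures and energies. The step has a 15.6 kcal/mol barrier above the separate molecules, in electronic energy. The barrier is that of one starting conformer.

What does the same saddle point come to once the bare electronic energy gives way to free energy? The treatment of low modes after Grimme places the entropy of each vibration between that of a harmonic oscillator and that of a free rotor, nearer the rotor the softer the vibration, and it leaves zero-point energy and enthalpy harmonic. On that footing, in free energy (298 K and 1 atm, low modes treated after Grimme), the barrier counted from the isolated molecules is 13.5 kcal/mol above its value in electronic energy. The step then has a 29.1 kcal/mol barrier above the separated molecules, in free energy.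

From where is the barrier counted? Two partners offer two zeros: the molecules apart, or the pair that they form. The electronic barrier is 29.9 kcal/mol higher from the partners' complex than from the separated molecules. The saddle point then stands at a 45.5 kcal/mol barrier above the complex of both partners, in electronic energy. Beside it comes a 45.3 kcal/mol barrier above the partners' complex, in free energy.

And where does the step lead? This step has a reaction energy of 18.8 kcal/mol from one end of the path to the other, the products staying together as one complex (a count from the complex of the reactants, not from the separate molecules), in electronic energy. The potential was trained to match ωB97M-V in def2-TZVPD. To agree with DFT on steps of this kind, the energy of the saddle point was lowered by three tenths of a kcal/mol.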